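`CO[C:7]([CH:1]=[CH2:6])=[CH2:5].N#C/[CH:8]=[CH:3]/Cl`

Start with the bonds, and keep your eye on the labels. Two bonds are new: C6-C8 forms and C5-C3 forms. Inside the diene `CO[C:7]([CH:1]=[CH2:6])=[CH2:5]`, C6-C1 drops to a single bond and C7-C5 drops to a single bond, while C1-C7 rises to a double bond. In the second molecule, `N#C/[CH:8]=[CH:3]/Cl`, C8-C3 drops to a single bond. What comes out? The product `CO[C:7]1=[CH:1][CH2:6][C@@H:8](C#N)[C@H:3](Cl)[CH2:5]1`, a cyclohexene that carries the methoxy group on C7, the cyano group on C8 and the chlorine on C3.

What does the saddle point look like? The reacting atoms form a ring of six atoms there, and the approach is exo. The geometries of the saddle point and of the minima on both sides were optimised at B3LYP-D3(BJ)/def2-SVP in the gas phase; every other level you will hear about is a single point on those geometries.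

Now the questions for today. How high is the barrier at the level of the geometries? What does each of the other levels give for the same saddle point? A word on conventions before any energy: energies are given in electronic energy at B3LYP-D3(BJ)/def2-SVP in the gas phase, unless something else is named, and a barrier is counted from the separated molecules.

For the climb itself the calculation finds a barrier of 12.1 kcal/mol in electronic energy above the separated molecules at B3LYP-D3(BJ)/def2-SVP in the gas phase. Take the other levels by name, one after another. You get a barrier of 15.5 kcal/mol in electronic energy above the separated molecules at M06-2X/6-31G(d)//B3LYP-D3(BJ)/def2-SVP in the gas phase. Next stands a barrier of 19.0 kcal/mol in electronic energy above the separated molecules at M06-2X/def2-TZVP//B3LYP-D3(BJ)/def2-SVP in the gas phase. Then comes a barrier of 18.1 kcal/mol in electronic energy above the separated molecules at ωB97X-D/6-311+G(d,p)//B3LYP-D3(BJ)/def2-SVP in the gas phase. The list closes with a barrier of 20.3 kcal/mol in electronic energy above the separated molecules at ωB97X-D/def2-TZVP//B3LYP-D3(BJ)/def2-SVP in the gas phase.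

And the energy of the reaction as a whole? The optimised structures yield a -48.4 kcal/mol reaction energy in electronic energy between the separate, relaxed molecules of the two sides at B3LYP-D3(BJ)/def2-SVP in the gas phase. In the same order of levels you have a -54.3 kcal/mol reaction energy in electronic energy between the separate, relaxed molecules of the two sides at M06-2X/6-31G(d)//B3LYP-D3(BJ)/def2-SVP in the gas phase. After it stands a -47.7 kcal/mol reaction energy in electronic energy between the separate, relaxed molecules of the two sides at M06-2X/def2-TZVP//B3LYP-D3(BJ)/def2-SVP in the gas phase. You then meet a -51.2 kcal/mol reaction energy in electronic energy between the separate, relaxed molecules of the two sides at ωB97X-D/6-311+G(d,p)//B3LYP-D3(BJ)/def2-SVP in the gas phase. There remains a -48.4 kcal/mol reaction energy in electronic energy between the separate, relaxed molecules of the two sides at ωB97X-D/def2-TZVP//B3LYP-D3(BJ)/def2-SVP in the gas phase.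

How big is each shift of the barrier against the level of the geometries? Going from B3LYP-D3(BJ)/def2-SVP to M06-2X/6-31G(d)//B3LYP-D3(BJ)/def2-SVP, in electronic energy in the gas phase, raises the barrier, counted from the separated molecules, by 3.4 kcal/mol. Going from B3LYP-D3(BJ)/def2-SVP to M06-2X/def2-TZVP//B3LYP-D3(BJ)/def2-SVP, in electronic energy in the gas phase, raises the barrier, counted from the separated molecules, by 7.0 kcal/mol. Going from B3LYP-D3(BJ)/def2-SVP to ωB97X-D/6-311+G(d,p)//B3LYP-D3(BJ)/def2-SVP, in electronic energy in the gas phase, raises the barrier, counted from the separated molecules, by 6.0 kcal/mol. Going from B3LYP-D3(BJ)/def2-SVP to ωB97X-D/def2-TZVP//B3LYP-D3(BJ)/def2-SVP, in electronic energy in the gas phase, raises the barrier, counted from the separated molecules, by 8.2 kcal/mol.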